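Let us start with the bonds that have to be made and broken, and here is the reaction as drawn: `COc1cccc(-c2cc[n:7][c:1]([N:9]=[N+:3]=[N-:8])c2)c1>>COc1cccc(-c2cc[n:7]3[c:1](c2)[n:9][n:3][n:8]3)c1`. What has to be made? N7-N8 forms, and it is the one new bond between atoms that stand apart in the reactant. What has to be broken? Look for a bond that vanishes and you find none: every bond of the reactant is still there in the product, as a link between the same two atoms. C1-N9 gains double-bond character: it is drawn as a single bond on the left and stands inside the new ring on the right. N3-N8 is drawn as a double bond on the left, with N3 bearing the positive formal charge and N8 the negative one. On the right, neither atom bears a formal charge.

Where are these atoms? N7 is the pyridine nitrogen of the reactant. C1 is its ring neighbour, and C1 carries the azide group, a chain of three nitrogens: N9 on C1, then N3, then N8 at the free end. Trace it on the drawing with your finger: from N7 to C1, on to N9, on to N3, on to N8. You have walked along a chain of five atoms whose ends are N7 and N8. Join those ends and a ring closes. How big is it? The product has a five-membered ring of four nitrogens and one carbon, next to the six-membered ring of the pyridine. The two rings share N7 and C1.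

What about the rest of the molecule? The pyridine ring bears a methoxyphenyl group on the carbon opposite N7, with the methoxy group meta to the link between the rings. No bond of that group changes. No hydrogen moves and no atom leaves, so reactant and product are isomers. How high is the pass between these two structures?

Energies are electronic, at B3LYP-D3(BJ)/def2-SVP; the barrier is counted from the minimum at the reactant end of the path; each number in a solvent rests on single points at the gas-phase geometries and is set against the gas phase; 0.5 kcal/mol or less counts as about the same. The calculation gives this ring closure a barrier of 20.5 kcal/mol in the gas phase. The saddle point of this step lies between the open azide chain and the closed ring of the product. For acetonitrile, the conductor-like model lowers the barrier by 1.4 kcal/mol; SMD lowers it by 2.1 kcal/mol. For toluene, the conductor-like model lowers the barrier by 0.7 kcal/mol; SMD lowers it by 1.4 kcal/mol. Acetonitrile leaves the barrier 0.7 kcal/mol below where toluene leaves it, both in the conductor-like model. By charge is meant the IAO charge. The labelled atoms, as drawn, are the ring nitrogen N7, the ring carbon C1 and the azide nitrogens N9, N3 and N8, and at them N7-N8 forms, C1-N9 gains double-bond character and N3-N8 drops in bond order. Signs aside, the labelled atoms bear 0.38 e less charge at the transition state than at the reactant end of the path. Of every 100 steps computed alike whose labelled atoms bear over 0.10 e less charge, signs aside, at the transition state, acetonitrile in the conductor-like model lowers the barrier in 31, leaves it about the same in 36 and raises it in 33: this step is one of the 31 with the lower barrier; in SMD acetonitrile lowers this step's barrier.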